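`COC(=O)[C:3]1=[CH:5][C@H:9]2[C:2](=O)[O:11][C@@H:6]1[CH:10]=[C:1]2C(C)=O`

Which bonds does this step break, which bonds change their character, and what stands on each side of it? As drawn, with a methyl ester group on C3, next to C6, and an acetyl group on C1, next to C9, the step is `COC(=O)[C:3]1=[CH:5][C@H:9]2[C:2](=O)[O:11][C@@H:6]1[CH:10]=[C:1]2C(C)=O>>COC(=O)[c:3]1[cH:5][cH:9][c:1](C(C)=O)[cH:10][cH:6]1.O=[C:2]=[O:11]`. As drawn, from left to right, this step is a retro-Diels-Alder loss of carbon dioxide from the bicyclic adduct of a 2-pyrone and an alkyne.

The reactant is a bicyclic lactone: a ring of six carbons spanned by a bridge of one carbonyl carbon and one oxygen. The two bridgehead carbons are C9 and C6, and each carries one hydrogen. C9 is bonded to the carbonyl carbon C2 of the bridge, and C6 to its oxygen O11. Two bonds break: C9-C2 and C6-O11. No bond forms between atoms that are apart in the reactant. The bridge comes away as one molecule, carbon dioxide, and in it O11-C2 rises to a double bond. The other product is a para-disubstituted benzene, with the ester and acetyl groups on opposite ring carbons, C3 and C1. Its ring is built from the six carbons of the reactant's carbon ring. C9-C5, C9-C1, C3-C6 and C6-C10, drawn as single bonds in the reactant, gain double-bond character as bonds of the benzene ring. C5-C3 and C1-C10, the two double bonds of the reactant, become bonds of that ring as well.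

The class is one in which one molecule becomes two; both reaction energies are differences between the separate, relaxed molecules of the two sides, product side less reactant side; the geometries, the harmonic frequencies and the energies all come from one level, B3LYP-D3(BJ)/def2-SVP in the gas phase; each species counts as an ideal gas at 1 atm, 298.15 K. The correction of this step is -13.1 kcal/mol: its reaction energy is -46.4 kcal/mol in electronic energy and -59.5 kcal/mol in free energy. One molecule ends as two, so vibration has turned into free motion: the entropy term alone comes to -12.0 kcal/mol; the rest of the correction, -1.1 kcal/mol, is zero-point energy and thermal enthalpy. Taking every class together, over 8,144 computed steps in which one molecule becomes two, none larger than 24 non-hydrogen atoms, the corrections centre on a median of -15.1 kcal/mol, with four in five between -17.1 kcal/mol and -13.3 kcal/mol; a step of an unknown class can go by this: take 15.1 kcal/mol off its electronic reaction energy, give or take 2.0 kcal/mol. That margin comes from the steps counted, most of which lose a small molecule, and does not hold for every class: many steps that split a molecule take off about 18 kcal/mol. The 367 steps counted for this class have their median correction at -13.5 kcal/mol, and four in five of the corrections lie between -14.4 kcal/mol and -12.9 kcal/mol; this step's own correction lies inside that range. The class's rule gives a further step's reaction energy in free energy as its electronic reaction energy less 13.5 kcal/mol, give or take 0.9 kcal/mol (how far that range reaches from its median); neither margin says how accurate a reaction energy is at this level: each measures the spread of the correction. On this step the coarser rule gives -61.5 kcal/mol against -59.5 kcal/mol computed: 2.0 kcal/mol apart, inside the coarser rule's margin of 2.0 kcal/mol. The class's rule on this step: -46.4 kcal/mol less 13.5 kcal/mol gives -59.9 kcal/mol, 0.4 kcal/mol from the computed -59.5 kcal/mol, inside the class's margin of 0.9 kcal/mol; here the class's rule comes nearer.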